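`Fc1cc(F)cc([C:8](/[CH:2]=[CH:3]\[CH3:1])=[O:7])c1`

Notes on this enone, reading the drawing before anything else. The carbonyl carbon C8 carries O7 and a phenyl ring with two fluorines, and it is joined to C2. C2 is double-bonded to C3, and C3 carries the methyl carbon C1, which holds H1. The methyl group stands cis to the carbonyl group across C3-C2.

The step as drawn: `Fc1cc(F)cc([C:8](/[CH:2]=[CH:3]\[CH3:1])=[O:7])c1>>Fc1cc(F)cc(/[C:8](=[CH:2]/[CH:3]=[CH2:1])[OH:7])c1`.

The step drawn here, read from left to right, is a [1,5] sigmatropic shift of hydrogen from a methyl group, cis to the carbonyl group, to the oxygen of an enone or enal, giving a dienol.

Reading the two sides against each other: H1-O7 forms and H1-C1 breaks. Counting from C1 through C3, C2 and C8 to O7 gives a chain of five atoms, with H1 leaving one end and landing on the other. In the drawing, C3-C2 drops to a single bond, C1-C3 rises to a double bond, C2-C8 rises to a double bond, and C8-O7 drops to a single bond. On the right, O7 is a hydroxyl oxygen and C1 is a methylene end. The ring on C8 keeps all its bonds.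

From these structures one would expect a single motion of H1, with one transition state and no intermediate. The forecaster reasoned that the two bonds would change together in that motion. The forecaster judged that the dienol should lie above the ketone, since a carbonyl group would be traded for an enol. It mistook the methyl carbon, which is in fact allylic, for an unactivated one, and reasoned from this that a hydrogen on it should be hard to pull off, so the barrier should be high. The forecaster concluded that such an uphill step should have a late transition state.

Conventions for these notes: unless the sentence names something else, read every energy as electronic energy at B3LYP-D3(BJ)/def2-SVP in the gas phase and every barrier as measured from the minimum at the reactant end of the path. Also, by bond order is meant the Wiberg bond order in the IAO basis, by charge the IAO charge.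

Now the path itself. The blind forecast that the path would run in one stage holds: the path runs in one stage.

Where does the transition state lie? The transition state lies at 42% of the stretch of the path in which the bonds change.

Look at H1 there, between O7 and C1: at 42% of the stretch of the path in which the bonds change, the electronic energy at B3LYP-D3(BJ)/def2-SVP in the gas phase is 27.2 kcal/mol above the minimum at the reactant end of the path, with H1-O7 at 1.25 Å (bond order 0.42), H1-C1 at 1.39 Å (0.43).

How far along is each of the two bonds at this saddle point? H1-C1 and H1-O7 are about equally far along at the transition state.

Do H1-C1 and H1-O7 change in step along the path? The blind forecast that the two bonds would change together along the path is left without a verdict here.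

As for the position of the saddle point, the blind forecast that the transition state would be late does not hold: the two forming and breaking bonds have made 53% of their change in bond order at the transition state, on average: by that measure (under 40% early, over 60% late) it is central; where it lies on the way, in per cent of the stretch, is another measure.

The climb comes out as a 30.2 kcal/mol barrier in electronic energy above the minimum at the reactant end of the path at ωB97M-V/def2-TZVP//B3LYP-D3(BJ)/def2-SVP in the gas phase. Beside it stands a 27.2 kcal/mol barrier in electronic energy above the minimum at the reactant end of the path at B3LYP-D3(BJ)/def2-SVP in the gas phase. The blind forecast of 42.0 kcal/mol for the barrier in electronic energy above the minimum at the reactant end of the path at B3LYP-D3(BJ)/def2-SVP in the gas phase proved 14.8 kcal/mol too high.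

Next stop, H1-O7 and H1-C1 once again: at 94% of the stretch of the path in which the bonds change, the electronic energy at B3LYP-D3(BJ)/def2-SVP in the gas phase is 13.8 kcal/mol above the minimum at the reactant end of the path, with H1-O7 at 0.98 Å (bond order 0.77), H1-C1 at 1.87 Å (0.07).

At 94% of that stretch the path is not yet at its end: the energy there lies 4.2 kcal/mol above the minimum at the product end of the path. The calculation gives a reaction energy of 9.6 kcal/mol in electronic energy between the minima at the two ends of the path at B3LYP-D3(BJ)/def2-SVP in the gas phase.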